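`[CH:8]#[N+:1][NH-:2].Clc1ccc(C[C:6]#[CH:4])cc1`

Draw the ring of five atoms in which the bonds change, and go round it with me: C8, N1, N2, C4, C6, and back to C8. Those five atoms come from two molecules. Here is the reaction as drawn: `[CH:8]#[N+:1][NH-:2].Clc1ccc(C[C:6]#[CH:4])cc1>>Clc1ccc(C[c:6]2[cH:8][n:1][nH:2][cH:4]2)cc1`. As drawn, from left to right, this step is a 1,3-dipolar cycloaddition of a nitrile imine to an alkyne.

Take the left-hand partner, `[CH:8]#[N+:1][NH-:2]`. You see C8 at its end, a carbon with one hydrogen, joined by a triple bond to N1, and N1 carries the positive formal charge. N2 hangs on N1, bears one hydrogen and carries the negative formal charge. Now turn to the other partner, `[CH:4]#[C:6]Cc1ccc(Cl)cc1`. Its triple bond joins C6 and C4. C4 is the terminal carbon with its hydrogen, and C6 bears the methylene group that leads to the benzene ring with the chlorine. That benzene ring and its chlorine stand unchanged on both sides of the arrow.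

Now read the new ring on the right of the arrow. C8 is bonded to C6, and N2 is bonded to C4, so two new bonds close the ring. C8-N1, N1-N2 and C6-C4 all stand inside that ring, N2 keeps its hydrogen, and you will find neither formal charge there.

Before any number, you need two conventions. The setting, unless another is named: electronic energy, B3LYP-D3(BJ)/def2-SVP, the gas phase, with a barrier measured from the complex of the two partners. The charges are IAO charges and the bond orders are of Wiberg's kind, in the IAO basis.

Take the two pairs of atoms that the new bonds join, C8 with C6 and N2 with C4. 2% into the stretch of the path in which the bonds change, the electronic energy at B3LYP-D3(BJ)/def2-SVP in the gas phase stands at 8.0 kcal/mol above the complex of the two partners; C8-C6 is 2.60 Å long (bond order 0.07), N2-C4 is 2.59 Å long (0.07).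

Where does the transition state lie? The transition state comes at 22% of the stretch of the path in which the bonds change.

How high is it? The calculation gives an 11.8 kcal/mol barrier at B3LYP-D3(BJ)/def2-SVP in the gas phase, in electronic energy, above the complex of the two partners. Beside that figure stands a 13.5 kcal/mol barrier at ωB97M-V/def2-TZVP//B3LYP-D3(BJ)/def2-SVP in the gas phase, in electronic energy, above the complex of the two partners.

How far have the two forming bonds come at that point? The two forming bonds have made 17% of their change in bond order at the transition state, on average: by that measure (under 40% early, over 60% late) it is early; where it lies on the way, in per cent of the stretch, is another measure. The path runs in one stage.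

Now look again at C8-C6 and N2-C4, on the other side of the barrier. 97% into the stretch of the path in which the bonds change, the electronic energy at B3LYP-D3(BJ)/def2-SVP in the gas phase stands at 91.0 kcal/mol below the complex of the two partners; C8-C6 is 1.45 Å long (bond order 1.23), N2-C4 is 1.47 Å long (1.17). At 97% of that stretch the path is not yet at its end: the energy there lies 12.1 kcal/mol above the minimum at the product end of the path. For the step as a whole, you get a -103.1 kcal/mol reaction energy at B3LYP-D3(BJ)/def2-SVP in the gas phase, in electronic energy, between the minima at the two ends of the path.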